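What number is "the barrier" of the step `Cn1[c:2]([Cl:5])c(c(C)n1)CNC[C@H]1CC[C@H]2CN(c3nc4nc(-c5ccco5)nn4c(N)n3)CCN2C1.c1cc[c:3](cc1)[O-:6]>>n1c2nc(nn2c(nc1N1CCN2C[C@H](CC[C@H]2C1)CNCc1c(C)nn([c:2]1[O:6][c:3]1ccccc1)C)N)-c1ccco1.[Cl-:5]`?

The bond C2-O6 forms and the bond C2-Cl5 breaks. In the reactants, Cl5 is bonded to C2, a carbon of the pyrazole ring that is also bonded to the methylated nitrogen, and O6 is the negatively charged oxygen of the phenoxide, bonded to C3. In the products, O6 is bonded to both C2 and C3, and Cl5 is a chloride anion. The rest of the substrate is drawn alike on both sides. As drawn, the step is an attack of an anion on an aromatic carbon that carries a halogen.

Two questions are open. In which kind of energy is the saddle point being placed? From which zero is its height counted?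

Everything below uses the setting: gas-phase electronic energy, with barriers measured from the separated molecules, unless noted. The source of the energies and structures is a neural network potential, OrbMol v2.

The step has a 10.0 kcal/mol barrier above the isolated molecules, in electronic energy. The next kind of energy on the way to a real answer is free energy, and its soft vibrations need a treatment of their own. The treatment of low modes after Grimme places each vibration's entropy between that of a harmonic oscillator and that of a free rotor, the closer to the rotor the softer the vibration, while zero-point energy and enthalpy stay harmonic. With that treatment, this step has a 23.1 kcal/mol barrier above the separated molecules, in free energy (298 K, 1 atm, low modes after Grimme). The barrier counted from the isolated molecules rises by 13.1 kcal/mol once free energy is used instead of electronic energy. A single starting conformer lies behind the barrier.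

Now the second question. Two partners offer two zeros: the molecules apart, and the molecules bound to each other in one minimum. For the bound pair, the same saddle point has a 38.4 kcal/mol barrier above the two partners' complex, in electronic energy. From the two partners' complex the electronic barrier is 28.4 kcal/mol higher than from the isolated molecules. The free-energy counterpart is a 37.6 kcal/mol barrier above the complex of the two partners, in free energy.

Where does the step go? It has a -21.1 kcal/mol reaction energy between the path's two minima, where the products lie together as one complex (a count from the complex of the reactants, not from the separated molecules), in electronic energy. The potential was built to copy ωB97M-V with def2-TZVPD. The energy of the saddle point was lowered by three tenths of a kcal/mol, a shift fitted to DFT on similar steps.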